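`CCOc1ccccc1-[n:7]1[n:9][n:4][c:2](C)[n:3]1>>CCOc1ccccc1[N-:7][N+:3]#[C:2]C.[N:9]#[N:4]`

`C[c:2]1[n:4][n:9][n:7](-c2ccccc2[N+](=O)[O-])[n:3]1>>C[C:2]#[N+:3][N-:7]c1ccccc1[N+](=O)[O-].[N:4]#[N:9]`

Taken from left to right as drawn, the one reaction is a loss of dinitrogen from a 2-substituted tetrazole to a nitrile imine and so is the other.

Single change between the two: the ethoxy member has an ethoxy group on its benzene ring, and the nitro member has a nitro group in that position. Left-hand side, both members: one molecule, with a five-membered ring of N7, N9, N4, C2 and N3, a methyl group on C2 and the benzene ring on N7. Right-hand side, both members: two molecules. One is dinitrogen, made of N9 and N4. The other is an open chain running from the methyl group through C2, N3 and N7 to the benzene ring, with a formal plus charge on N3 and a formal minus charge on N7. Two bonds are gone, C2-N4 and N7-N9, and the five-membered ring is gone with them. No new pair of atoms is joined on the right-hand side. What that side has are two triple bonds between atoms already bonded on the left: C2-N3 and N9-N4. Now the changed group. It sits on none of the atoms whose bonds change, and next to none of them: it is further off, on the ring carbon neighbouring the one that bears N7. On the right-hand side it keeps that position, on the benzene ring of the open chain.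

The four reaction energies are computed at B3LYP-D3(BJ)/def2-SVP for the gas phase; for both members the reaction energy is taken between the separate, relaxed molecules of the two sides, right-hand side less left-hand side; the four numbers rest on the structures optimised at B3LYP-D3(BJ)/def2-SVP, on which the harmonic frequencies are computed at the same level; lower means further towards the negative; at 1.0 kcal/mol or less apart, two reaction energies are too close to call; in the zero-point-corrected energy each molecule's electronic energy is raised by the zero-point energy of its harmonic vibrations.

The ethoxy member has a reaction energy of 21.1 kcal/mol in electronic energy, the nitro member one of 13.7 kcal/mol: a difference of 7.4 kcal/mol, and the nitro member lies lower.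

In the zero-point-corrected energy the reaction energy of the ethoxy member is 16.1 kcal/mol and that of the nitro member 8.9 kcal/mol; the difference comes to 7.2 kcal/mol, and the lower value belongs to the nitro member.

Run the nitro member's reaction forwards and the ethoxy member's backwards, on paper: the energy of that exchange is the nitro member's reaction energy less the ethoxy member's.

The step from electronic energy to the zero-point-corrected energy changes the reaction energy of the ethoxy member by -5.0 kcal/mol and that of the nitro member by -4.8 kcal/mol; the difference between the two changes by 0.2 kcal/mol, from -7.4 kcal/mol to -7.2 kcal/mol.

Within the class (46 counted pairs from 46 reactions), by size, reaction energies shift by 5.3 kcal/mol in the median and differences change by 0.2 kcal/mol; eight in ten differences change by no more than 0.3 kcal/mol; a lower member can be named in electronic energy in 29 pairs: in the zero-point-corrected energy the same member is lower in 27, the other in none, and the call is too close in 2; that count includes this pair.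

If a further pair from the class is to be judged, estimate the difference in the zero-point-corrected energy by the one in electronic energy; eight times out of ten the two lie within 0.3 kcal/mol; in 27 of the 29 ranked pairs the lower member stays the same; one reaction energy alone shifts by 5.3 kcal/mol in the median, at least double the 0.2 kcal/mol of a difference; the 0.3 kcal/mol reflects how the differences scatter, not how accurate the harmonic treatment is.

Held against that rule, this pair's difference changes by 0.2 kcal/mol, within the rule's 0.3 kcal/mol; and the nitro member keeps the lower reaction energy from electronic energy to the zero-point-corrected energy.

How often such an estimate holds was counted on some computed cases of the class; for further cases it may hold less often.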